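`[CH:4]#[CH:6].C1COC([S:7][OH:2])O1`

The bonds to be made and broken are C4-H2, C6-S7 and O2-H2, and they stand in this drawing: `[CH:4]#[CH:6].C1COC([S:7][OH:2])O1>>C1COC([S@:7]([CH:6]=[CH2:4])=[O:2])O1`. The step drawn here, read from left to right, is a syn addition of a sulfenic acid to an alkyne over five centres, giving the vinyl sulfoxide. The alkyne `[CH:4]#[CH:6]` has C4 and C6 joined by a triple bond, and each of these carbons carries one hydrogen. The sulfenic acid `[OH:2][S:7]C1OCCO1` has S7 bound to O2, with H2 on O2. The other bond of S7 goes to the carbon between the two oxygens of a five-membered ring. O2-H2 breaks, and H2 ends up on C4, where C4-H2 forms. C6-S7 forms in the same step. C4-C6 is drawn as a double bond in the product. There S7 carries O2 by a double bond, along with C6 and the ring carbon, while C6 bears one hydrogen and C4 bears two. Both barriers count from the separated molecules, at B3LYP-D3(BJ)/def2-SVP in the gas phase, with geometries and harmonic frequencies of that level; in this class two molecules meet at the saddle point. To the electronic barrier is added the change in zero-point energy, the energy that a molecule's vibrations keep even at absolute zero. A correction of -1.1 kcal/mol leads from this step's barrier of 8.9 kcal/mol in electronic energy to 7.8 kcal/mol with zero-point energy. 338 of this class's steps give a median correction of -1.3 kcal/mol; their middle four fifths span -1.6 kcal/mol to -0.7 kcal/mol; the step told here lies inside that range. On a further step of the class take 1.3 kcal/mol off the electronic barrier and keep a margin of 0.6 kcal/mol: that held in at least four of five counted steps. Here: 7.6 kcal/mol with the median correction, 7.8 kcal/mol by the calculation: 0.2 kcal/mol apart, inside the margin.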